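`C[C:8](=[CH2:7])[C:3](C)=[N+:4]=[N-:1]`

The question is what replacing the methyl group on C3 by a 3-furyl group does to the ring closure of these two diazo compounds and to its transition state.

The methyl member is drawn as `C[C:8](=[CH2:7])[C:3](C)=[N+:4]=[N-:1]>>C[C:8]1=[C:3](C)[N:4]=[N:1][CH2:7]1`, and the 3-furyl member as `C[C:8](=[CH2:7])[C:3](c1ccoc1)=[N+:4]=[N-:1]>>C[C:8]1=[C:3](c2ccoc2)[N:4]=[N:1][CH2:7]1`. The two reactions differ in that one group and in nothing else. In both, C3 carries the varied group and is bonded to C8 and to the diazo unit, in which N4 bears the formal positive charge and the terminal N1 the formal negative charge. C8 carries a methyl group of its own and the methylene end C7. The new bond is C7-N1, and the chain closes through C8, C3 and N4 to a ring in which both formal charges are gone. C8-C3 rises to a double bond and C7-C8 and C3-N4 drop to single bonds in the same step. The varied group thus stands on C3, two bonds from each end of the new bond.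

What is open? How high is the barrier in each member? How far has each reaction come at its saddle point? What charge sits on the two ends of the new bond? Where does each step end?

The level is ωB97M-V/def2-TZVP//B3LYP-D3(BJ)/def2-SVP in the gas phase, the energies are given in electronic energy and a barrier is counted from the reactant at its lowest located minimum, unless something else is named. For the barrier, going from the methyl member to the 3-furyl member lowers the barrier in electronic energy above the reactant at its lowest located minimum at ωB97M-V/def2-TZVP//B3LYP-D3(BJ)/def2-SVP in the gas phase by 2.0 kcal/mol, from 26.0 kcal/mol to 24.0 kcal/mol.

Now to the saddle points themselves. The charges are IAO charges and the bond orders are of Wiberg's kind, in the IAO basis, at B3LYP-D3(BJ)/def2-SVP. As for the position along the path, the transition state is early in both members.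

The new bond joins C7 to N1, and the charges on these two atoms are the next thing to look at. At this pair of atoms, the two members are about the same in the charge on C7 and the charge on N1, all at the transition state.

Where does each step end? The reaction energy in electronic energy between the reactant and the product, each at its lowest located minimum at ωB97M-V/def2-TZVP//B3LYP-D3(BJ)/def2-SVP in the gas phase for the methyl member, -16.3 kcal/mol, is higher than that for the 3-furyl member, -17.5 kcal/mol.

Last comes the barrier at the level used for the geometries: the barrier in electronic energy above the reactant at its lowest located minimum at B3LYP-D3(BJ)/def2-SVP in the gas phase for the methyl member, 25.7 kcal/mol, is higher than that for the 3-furyl member, 22.8 kcal/mol.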